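Two bonds have to be made in `COC(=O)[C:7]#[N+:8][O-:1].O=[N+]([O-])c1ccc([N:5]=[C:4]=O)cc1>>COC(=O)[c:7]1[n:8][o:1][c:4](=O)[n:5]1-c1ccc([N+](=O)[O-])cc1`: C7-N5 and O1-C4. No bond breaks as drawn. The step drawn here, read from left to right, is a 1,3-dipolar cycloaddition of a nitrile oxide to an isocyanate. I read the left side. C7 carries the ester group and is triply bonded to N8, and N8 carries O1. On the other partner, C4 stands between N5 and a carbonyl oxygen, and N5 carries the nitrophenyl ring. Now the right side. C7 is joined to N5 and O1 is joined to C4, so a ring closes, and I count its five atoms: C7, N8, O1, C4, N5. N5-C4 drops to a single bond, and C7-N8 drops to a double bond.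

That settles the structures. What is open? How high is the climb to the saddle point? Which kind of energy do I quote? From which zero do I count? I take these in turn and settle each one before moving on.

I fix my convention now. Here the level is ωB97M-V/def2-TZVP//B3LYP-D3(BJ)/def2-SVP in the gas phase, energies are told in electronic energy and a barrier is measured from the separated molecules, save where something else is named. The calculation finds a 21.7 kcal/mol barrier above the separated molecules, in electronic energy at ωB97M-V/def2-TZVP//B3LYP-D3(BJ)/def2-SVP in the gas phase. That is my anchor. I write it down and change one thing at a time.

Zero-point energy comes in next. I note a 21.8 kcal/mol barrier above the separated molecules, in electronic energy with zero-point energy at ωB97M-V/def2-TZVP//B3LYP-D3(BJ)/def2-SVP in the gas phase. Going from electronic energy to electronic energy with zero-point energy at B3LYP-D3(BJ)/def2-SVP in the gas phase moves the barrier, counted from the separated molecules, by 0.1 kcal/mol: the two values count as about the same. Enthalpy is the next kind. My notes now carry a 21.6 kcal/mol barrier above the separated molecules, in enthalpy at ωB97M-V/def2-TZVP//B3LYP-D3(BJ)/def2-SVP in the gas phase. Going from electronic energy to enthalpy at B3LYP-D3(BJ)/def2-SVP in the gas phase moves the barrier, counted from the separated molecules, by 0.1 kcal/mol: the two values count as about the same.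

Free energy is next, and I take it in one line: the free energy of activation is the difference in free energy between the transition state and its reactants, the quantity that a rate constant depends on. Here the count stands at a 34.0 kcal/mol barrier above the separated molecules, in free energy (harmonic, 1 atm) at ωB97M-V/def2-TZVP//B3LYP-D3(BJ)/def2-SVP in the gas phase. Going from electronic energy to free energy (harmonic, 1 atm) at B3LYP-D3(BJ)/def2-SVP in the gas phase raises the barrier, counted from the separated molecules, by 12.3 kcal/mol.

Two choices remain inside free energy. The low modes are one. I switch their treatment and write a 35.5 kcal/mol barrier above the separated molecules, in free energy (low modes after Grimme, 1 atm) at ωB97M-V/def2-TZVP//B3LYP-D3(BJ)/def2-SVP in the gas phase. Going from electronic energy to free energy (low modes after Grimme, 1 atm) at B3LYP-D3(BJ)/def2-SVP in the gas phase raises the barrier, counted from the separated molecules, by 13.8 kcal/mol. The standard state is the other. On the harmonic count I get a 32.1 kcal/mol barrier above the separated molecules, in free energy (harmonic, 1 M) at ωB97M-V/def2-TZVP//B3LYP-D3(BJ)/def2-SVP in the gas phase. Going from electronic energy to free energy (harmonic, 1 M) at B3LYP-D3(BJ)/def2-SVP in the gas phase raises the barrier, counted from the separated molecules, by 10.4 kcal/mol. On the low-mode count I get a 33.6 kcal/mol barrier above the separated molecules, in free energy (low modes after Grimme, 1 M) at ωB97M-V/def2-TZVP//B3LYP-D3(BJ)/def2-SVP in the gas phase. Going from electronic energy to free energy (low modes after Grimme, 1 M) at B3LYP-D3(BJ)/def2-SVP in the gas phase raises the barrier, counted from the separated molecules, by 11.9 kcal/mol.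

Now the zero. So far I have counted from the separated molecules. The two partners also form a complex, and that minimum at the reactant end of the path is a starting point of its own. From there the calculation has a 30.7 kcal/mol barrier above the complex of the two partners, in electronic energy at ωB97M-V/def2-TZVP//B3LYP-D3(BJ)/def2-SVP in the gas phase. Same zero, other kind: I add a 31.0 kcal/mol barrier above the complex of the two partners, in free energy (harmonic, 1 atm) at ωB97M-V/def2-TZVP//B3LYP-D3(BJ)/def2-SVP in the gas phase.

How far apart do the two zeros lie? Counted from the complex of the two partners the barrier in electronic energy at B3LYP-D3(BJ)/def2-SVP in the gas phase is 11.6 kcal/mol higher than counted from the separated molecules. The depth of the complex is no sharp number here: in a double-zeta basis close partners borrow each other's basis functions, and that lowers both the complex and the transition state by a few kcal/mol against the separated molecules.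

That leaves the far end of the path, where the ring is closed. The step shows a reaction energy that comes to -33.4 kcal/mol between the minima at the two ends of the path, in electronic energy at B3LYP-D3(BJ)/def2-SVP in the gas phase. It also shows a reaction energy that comes to -43.8 kcal/mol between the minima at the two ends of the path, in electronic energy at ωB97M-V/def2-TZVP//B3LYP-D3(BJ)/def2-SVP in the gas phase.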